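`CC[C:2](=[CH2:1])[N-:8][N+:9]#[C:6]c1ccccc1`

The bonds to read in this step are C6-C1, N8-C2, C6-N9 and C2-C1, and they belong to this reaction: `CC[C:2](=[CH2:1])[N-:8][N+:9]#[C:6]c1ccccc1>>CC[C:2]1=[N:8][N:9]=[C:6](c2ccccc2)[CH2:1]1`. As drawn, from left to right, this step is a 1,5-electrocyclisation of an N-vinyl nitrile imine.

On the left stands an open chain with a negative and a positive formal charge on two neighbouring nitrogens. N8 bears the negative charge and N9 the positive one. N9 is joined to C6 by a triple bond, and C6 also carries a phenyl ring. N8 is also bonded to C2, a vinyl carbon. C2 bears an ethyl group and a double bond to C1, and C1 is the methylene end of that double bond, with two hydrogens on it. The chain of reacting atoms runs C1, C2, N8, N9, C6, five atoms in all, and its two ends are both carbons: the methylene carbon C1 at one end and the phenyl-bearing carbon C6 at the other.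

One bond is new as drawn: C6-C1 forms, and it joins those two ends. C2-C1 drops to a single bond. N8-C2 rises to a double bond. C6-N9 drops to a double bond. The bond between N8 and N9 is drawn single on both sides of the arrow. No hydrogen changes its atom, and the ethyl group and the phenyl ring keep their places on C2 and C6.

What is new on the right is a neutral five-membered ring with two carbon-nitrogen double bonds, one at each side of the nitrogen pair, and a methylene group, C1, closing the ring between the two carbons that bear the substituents. The formal charges of the open chain are gone.

Both barriers count from the reactant at its lowest located minimum, at B3LYP-D3(BJ)/def2-SVP, with geometries and harmonic frequencies of that level, as an ideal gas at 298.15 K and 1 atm; in this class one molecule passes through the saddle point. Added here are the changes in zero-point energy and thermal enthalpy and the entropy term, which is minus the temperature times the change in entropy. 17.2 kcal/mol in electronic energy, 17.8 kcal/mol in free energy: a correction of +0.6 kcal/mol. One molecule keeps its translation and nearly all its rotation: the entropy term alone comes to +1.9 kcal/mol. Over 99 counted reactions of the class: a median of +0.7 kcal/mol, -0.1 kcal/mol to +1.2 kcal/mol for four in five; here it lies inside that range. What to try on a further reaction of the class: add 0.7 kcal/mol, allow a margin of 0.8 kcal/mol; at least four cases in five stayed inside that. For this reaction the sum is 17.9 kcal/mol, the computed barrier 17.8 kcal/mol: a gap of 0.1 kcal/mol, inside the margin.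

How often such an estimate holds was counted on some computed cases of the class; for further cases it may hold less often.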